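The bonds to be made and broken carry their labels in `CCO[C:9]1=[CH:8][S:5][C@@H:3]1C>>CCO/[C:9]([CH:8]=[S:5])=[CH:3]\C`. S5-C3 breaks. S5-C8 rises to a double bond and C9-C3 rises to a double bond, while C8-C9 drops to a single bond. The drawn reactant has a ring of four atoms, with an ethoxy group and a methyl group on it; the drawn product is an open chain. As drawn, from left to right, this step is a four-electron ring opening of a 2H-thiete.

Two things have to be known before anyone quotes a barrier for this step: what kind of energy is meant, and from which point it is counted. How high is the saddle point once both are fixed? Does the number move when the kind of energy changes? Does it depend on where the count begins?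

To fix the terms, unless something else is named, barriers are counted from the reactant at its lowest located minimum and given in electronic energy, in the gas phase, at ωB97M-V/def2-TZVP//B3LYP-D3(BJ)/def2-SVP. On that convention the calculation finds a 30.8 kcal/mol barrier at ωB97M-V/def2-TZVP//B3LYP-D3(BJ)/def2-SVP in the gas phase, in electronic energy, above the reactant at its lowest located minimum.

That figure is bare electronic energy. What becomes of it once vibrations are counted? Zero-point energy comes first, and with it the step has a 29.4 kcal/mol barrier at ωB97M-V/def2-TZVP//B3LYP-D3(BJ)/def2-SVP in the gas phase, in electronic energy with zero-point energy, above the reactant at its lowest located minimum. Enthalpy is the next kind of energy to ask about, and the computed value is a 29.4 kcal/mol barrier at ωB97M-V/def2-TZVP//B3LYP-D3(BJ)/def2-SVP in the gas phase, in enthalpy, above the reactant at its lowest located minimum. Then comes free energy, with a 28.8 kcal/mol barrier at ωB97M-V/def2-TZVP//B3LYP-D3(BJ)/def2-SVP in the gas phase, in free energy (harmonic, 1 atm), above the reactant at its lowest located minimum.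

That figure rests on harmonic vibrations, and the treatment of the soft ones deserves a question. The treatment of low modes after Grimme gives each vibration an entropy between that of a harmonic oscillator and that of a free rotor, the closer to the rotor the softer the vibration, and it leaves zero-point energy and enthalpy harmonic. With this treatment the step shows a 29.2 kcal/mol barrier at ωB97M-V/def2-TZVP//B3LYP-D3(BJ)/def2-SVP in the gas phase, in free energy (low modes after Grimme, 1 atm), above the reactant at its lowest located minimum.

One choice is still open, the standard state. With the other standard state, the harmonic treatment has a 28.8 kcal/mol barrier at ωB97M-V/def2-TZVP//B3LYP-D3(BJ)/def2-SVP in the gas phase, in free energy (harmonic, 1 M), above the reactant at its lowest located minimum. The treatment of low modes then has a 29.2 kcal/mol barrier at ωB97M-V/def2-TZVP//B3LYP-D3(BJ)/def2-SVP in the gas phase, in free energy (low modes after Grimme, 1 M), above the reactant at its lowest located minimum.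

From where else can the count begin? The path of the calculation starts at a minimum of its own, and from there the step has a 29.8 kcal/mol barrier at ωB97M-V/def2-TZVP//B3LYP-D3(BJ)/def2-SVP in the gas phase, in electronic energy, above the minimum at the reactant end of the path.

Where does the step lead? It ends with a 0.8 kcal/mol reaction energy at ωB97M-V/def2-TZVP//B3LYP-D3(BJ)/def2-SVP in the gas phase, in electronic energy, between the minima at the two ends of the path. Beside it stands a -5.3 kcal/mol reaction energy at B3LYP-D3(BJ)/def2-SVP in the gas phase, in electronic energy, between the minima at the two ends of the path.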